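Question: in the step `[H]/N=[CH:3]\[C:5]([C-:1]=[NH2+:2])=[N:8]\[H]>>[H]/N=[CH:3]\[C:1](=[C:5]=[NH:8])[NH2:2]`, what happens to the bonds, how high is the barrier, and what margin belongs on a further step of this sort?

C1-C3 has to be made and C3-C5 has to be broken. A carbon-carbon bond forms, a carbon-carbon bond breaks, a carbon-carbon single bond becomes a double bond and a carbon-nitrogen double bond becomes a single bond: this step and the other members of its class, steps that start from one molecule, taken from a public data set and computed anew, share this pattern of bonds. Membership goes by the changing bonds and by which of them share an atom, not by what else the molecule bears; the largest member has 9 non-hydrogen atoms.

The reactant is a neutral open chain with three carbons in a row: C3, C5 and C1. C3 bears one hydrogen and a double bond to an imine nitrogen, and its third bond runs to C5. C5 is the middle carbon, bonded to C3 and C1 and double-bonded to N8, which carries one hydrogen. C1 carries the formal negative charge and has no hydrogen; its double bond runs to N2, which carries the formal positive charge and two hydrogens. C3, with its hydrogen and its imine nitrogen, changes its partner from C5 to the neighbouring C1. C1-N2 drops to a single bond, C1-C5 rises to a double bond, and the two formal charges are gone. At the saddle point C1, C3 and C5 form a ring of three reacting atoms, with N2 and N8 outside it. The product is a neutral ketenimine: new in it are the bond from C1 to C3 and the amino group that N2 has become, both on C1, and C5 now bears just C1 and N8.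

Both barriers count from the minimum at the reactant end of the path, at B3LYP-D3(BJ)/def2-SVP in the gas phase, with geometries and harmonic frequencies of that level; in this class one molecule passes through the saddle point. The energy that vibrations keep at absolute zero, the zero-point energy, differs between starting point and saddle point: that difference is added to the electronic barrier. This step has an electronic barrier of 27.5 kcal/mol; with zero-point energy it stands at 25.0 kcal/mol: a correction of -2.5 kcal/mol. The class is counted over 114 steps: their median correction is -1.7 kcal/mol, and four in five of them fall between -2.2 kcal/mol and -1.3 kcal/mol; the step told here lies under that range. A margin of 0.5 kcal/mol around the electronic barrier less 1.7 kcal/mol took in at least four in five of these steps: keep it for a further step. For this step the median correction gives 25.8 kcal/mol, the computed barrier 25.0 kcal/mol: a gap of 0.8 kcal/mol, outside the margin.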